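The forecaster had the drawn structures, the bonds that change, the level, the medium and the question asked; it had no computed number of any kind. The reaction in front of it was `C1CC12[CH:9]=[CH:4][CH:7]=[CH:3]2.c1coc([CH:8]=[O:2])n1>>c1coc([C@H:8]2[C@H:9]3C4(CC4)[C@H:3]([CH:7]=[CH:4]3)[O:2]2)n1`. The step drawn here, read from left to right, is a hetero-Diels-Alder reaction of a diene with a heterodienophile. Partner A is `[CH:4]1=[CH:9]C2([CH:3]=[CH:7]1)CC2`, which bears C3, C4, C7 and C9, and partner B is `[O:2]=[CH:8]c1ncco1`, which bears O2 and C8.

Partner A is a five-membered ring of carbon atoms with two drawn double bonds, C9-C4 and C7-C3, and its fifth ring atom is shared with a three-membered ring. Partner B carries an aldehyde group on an oxazole ring, at the ring carbon between the oxygen and the nitrogen, and C8-O2 is the double bond of that aldehyde group. In the drawing, C9-C8 and C3-O2 form in the same step. C4-C7 rises to a double bond, C9-C4 and C7-C3 drop to single bonds, and C8-O2 drops to a single bond. The transition state belongs to the exo path, and its reacting atoms form a ring of six atoms.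

From these structures the forecaster reasoned that the reaction would pass through one concerted but strongly asynchronous transition state. It reasoned that the aldehyde carbon would be the electrophilic end of the carbonyl group. The oxazole was thought to be a modestly withdrawing group that would lower the acceptor orbital of the carbonyl. The forecaster concluded that C9-C8 should be well advanced at the saddle point and that C3-O2 should still be long. The forecaster judged the carbonyl pi bond to be strong and the bicyclic ether product to be of moderate stability, and it reasoned that both would push the barrier up. Dispersion between the flat oxazole and the diene should bring it down again. From these opposing influences the forecaster inferred a value for the barrier. The forecaster concluded that the transition state would be early, since the carbon-oxygen bond should have barely begun at that point.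

The calculation now takes up the same step. The path runs in one stage. For the energies that come next, the setting, unless another is named: electronic energy, B3LYP-D3(BJ)/def2-TZVP//B3LYP-D3(BJ)/def2-SVP, the gas phase, with a barrier measured from the separated molecules. How high does the path climb? With the saddle point and the minima on both sides kept as optimised at B3LYP-D3(BJ)/def2-SVP, the barrier in electronic energy above the separated molecules in the gas phase comes to 17.5 kcal/mol at B3LYP-D3(BJ)/def2-SVP, 17.3 kcal/mol at M06-2X/6-31G(d), 17.2 kcal/mol at PBE0-D3(BJ)/def2-TZVP, 19.5 kcal/mol at ωB97M-V/def2-TZVP and 21.8 kcal/mol at B3LYP-D3(BJ)/def2-TZVP. The blind forecast of 20.0 kcal/mol for the barrier in electronic energy above the separated molecules at B3LYP-D3(BJ)/def2-TZVP//B3LYP-D3(BJ)/def2-SVP in the gas phase turned out 1.8 kcal/mol too low, which counts as a hit.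

Beyond the barrier stands a reaction energy that comes to 1.6 kcal/mol in electronic energy between the separate, relaxed molecules of the two sides at B3LYP-D3(BJ)/def2-TZVP//B3LYP-D3(BJ)/def2-SVP in the gas phase. What does a continuum medium do to the barrier? At B3LYP-D3(BJ)/def2-SVP, in electronic energy, a conductor-like polarizable continuum model of toluene in place of the gas phase moves the barrier, counted from the separated molecules, by 0.2 kcal/mol: the two values count as about the same. At B3LYP-D3(BJ)/def2-SVP, in electronic energy, the SMD (solvation model based on density) continuum model of toluene in place of the gas phase raises the barrier, counted from the separated molecules, by 1.3 kcal/mol. The second medium gives the corresponding pair. At B3LYP-D3(BJ)/def2-SVP, in electronic energy, a conductor-like polarizable continuum model of acetonitrile in place of the gas phase moves the barrier, counted from the separated molecules, by 0.3 kcal/mol: the two values count as about the same. At B3LYP-D3(BJ)/def2-SVP, in electronic energy, the SMD (solvation model based on density) continuum model of acetonitrile in place of the gas phase raises the barrier, counted from the separated molecules, by 1.3 kcal/mol.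

What does deforming each partner cost? Here the electronic distortion energy of partner A at B3LYP-D3(BJ)/def2-SVP in the gas phase, 26.1 kcal/mol, is larger than that of partner B, 17.6 kcal/mol. The calculation sets against these costs an electronic interaction energy of -26.3 kcal/mol between the two distorted partners at the transition state at B3LYP-D3(BJ)/def2-SVP in the gas phase.

Attention now turns to the two new bonds. The optimised structure has C9-C8 measuring 1.97 Å at the transition state. The forecast of 2.08 Å for C9-C8 turned out 0.11 Å too long, which counts as a hit. For the carbon-oxygen bond the calculation has C3-O2 measuring 2.01 Å. The forecast of 2.50 Å for C3-O2 turned out 0.49 Å too long. At the close of the path stand C9-C8 measuring 1.57 Å at the product end of the path and C3-O2 measuring 1.46 Å.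

A further measure comes in here: by bond order is meant the Wiberg bond order in the IAO basis, by charge the IAO charge, at B3LYP-D3(BJ)/def2-SVP. The three carbon-carbon bonds of the diene stand at a bond order of 1.52 for C4-C7 at the transition state, a bond order of 1.29 for C9-C4 and a bond order of 1.34 for C7-C3. The carbonyl bond of partner B shows a bond order of 1.35 for C8-O2. For the forming bonds, the calculation has a bond order of 0.52 for C9-C8 and a bond order of 0.39 for C3-O2. In terms of the way travelled, C9-C8 has covered 55% of the way to its product bond order, and C3-O2 has covered 42% of the way to its product bond order. The two forming bonds have made 49% of their change in bond order on average. The blind forecast that the transition state would be early does not hold: the transition state is central. This step's reaction energy is better taken from ωB97M-V/def2-TZVP, which on the same geometries gives -9.4 kcal/mol. In electronic energy the step is therefore downhill, not uphill.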